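Let us put the step on the board and write the bonds beside it: `C(C1C(/C(=C/c2c[nH]c3c2cccn3)OC=1N([C:7]([O:1][C:8](C)(C)[CH3:6])=[O:4])c1ccccc1Cl)=O)(=O)OCC>>C(C1C(/C(OC=1N([C:7]([OH:4])=[O:1])c1c(Cl)cccc1)=C/c1c2cccnc2[nH]c1)=O)(=O)OCC.[CH2:6]=[C:8](C)C`. O4-H6 forms, O1-C8 breaks and C6-H6 breaks. In the drawing, C7-O4 becomes a single bond, C7-O1 rises to a double bond and C8-C6 turns into a double bond. This is a loss of isobutene from a tert-butyl carbamate.

Now we look at what sits on the reacting atoms. C7 is bonded to O4, to O1 and to a nitrogen. That nitrogen also bears a phenyl ring with chlorine in the ortho position, and a carbon of a five-membered ring. This ring holds one oxygen and carries an ethyl ester group on its neighbouring carbon. C8 carries O1, C6 and two further methyl groups. C6 is itself a methyl carbon in the reactant, and H6 is one of its three hydrogens. In the product, the former H6 is bonded to O4, and C6 and C8 are the two carbons of the alkene double bond.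

We have three questions for the saddle point. How long are the three bonds that form or break? Is H6 nearer to C6 or to O4? And how much carbon-oxygen bonding is left between O1 and C8?

We begin with the two bonds that break. In the reactant, the optimised structure has O1-C8 of length 1.47 Å at the reactant end of the path and C6-H6 at 1.09 Å at the path's start. The transition state shows lengths of 1.45 Å for O4-H6 and 2.30 Å for O1-C8 and 1.23 Å for C6-H6. For comparison, the product has O4-H6 at 0.98 Å in the path's last minimum.

The bond orders are Wiberg's, taken from GFN2-xTB. What do these orders say about the bonds at the saddle point? Around H6 we read a bond order of 0.57 for C6-H6 at the transition state and a bond order of 0.24 for O4-H6. Between O1 and C8 the computation returns a bond order of 0.14 for O1-C8. We turn next to C7, where the two carbon-oxygen bonds show a bond order of 1.39 for C7-O4 and a bond order of 1.52 for C7-O1. In the forming alkene we find a bond order of 1.37 for C8-C6.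

So much for the structure of the saddle point. How high does it lie? For the energies we note that the measure is gas-phase free energy (Grimme's treatment of low modes, 298 K, 1 atm), from the minimum on the reactant side. Both geometries and energies were taken from OrbMol v2, a neural network potential. The potential was trained to match ωB97M-V in def2-TZVPD. A small network trained on like steps at the potential's target DFT level corrected the electronic energies. For this step the calculation yields a barrier of 34.1 kcal/mol. And how do the two sides of the step compare? Here the calculation gives a 7.7 kcal/mol reaction energy, from start to end of the path, the products lying together as one complex. The path was followed from one initial conformer. The thermal terms stem from the uncorrected potential.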